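`FC(F)(F)[C:7]1=[CH:1][CH:2]=[CH:8][C@H:5]1[SiH3:3]>>FC(F)(F)[C:7]1([SiH3:3])[CH:1]=[CH:2][CH:8]=[CH:5]1`

`F[C:7]1=[CH:1][CH:2]=[CH:8][C@H:5]1[SiH3:3]>>F[C:7]1([SiH3:3])[CH:1]=[CH:2][CH:8]=[CH:5]1`

The pair shown is made of two reactions of a single class: from left to right as drawn, a [1,5]-sigmatropic shift of a silyl group around a cyclopentadiene ring each time.

Both reactions begin and end with a five-membered carbon ring that carries one silyl group and one further group. The left-hand side of the trifluoromethyl member is a cyclopentadiene: C5 is the ring's saturated carbon and bears the silyl group and a hydrogen, and C7, bonded to C5, bears the trifluoromethyl group. The left-hand side of the fluoro member is drawn with a fluorine on C7 in that place. On the right-hand side of each, C7 is the saturated carbon, bearing the silyl group as well as the member's own group, and C5 bears a hydrogen. For both members, Si3-C7 is the new bond and Si3-C5 is lost. In the ring, C1-C2 rises to a double bond and C5-C8 rises to a double bond, while C7-C1 drops to a single bond and C2-C8 drops to a single bond. The one group changed from member to member is the one on C7: trifluoromethyl in one, fluoro in the other. On the left-hand side it sits on C7, the carbon of the new bond, next to C5, the carbon of the lost one. On the right-hand side it stands on C7 beside Si3.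

Either member's reaction energy is a difference between the reactant and the product, each at its lowest located minimum: right-hand side less left-hand side; lower means further towards the negative; at 1.0 kcal/mol or less apart, two reaction energies are too close to call; the four reaction energies are electronic energies, computed for the gas phase; the structures of reactants and products were optimised once, at B3LYP-D3(BJ)/def2-SVP, and both levels use them.

The trifluoromethyl member's reaction energy at B3LYP/def2-SVP amounts to 3.4 kcal/mol, the fluoro member's to 9.5 kcal/mol; the two differ by 6.1 kcal/mol, with the trifluoromethyl member the lower.

For the reaction energy at B3LYP-D3(BJ)/def2-SVP the calculation returns 2.5 kcal/mol for the trifluoromethyl member and 9.3 kcal/mol for the fluoro member; the difference comes to 6.8 kcal/mol, and the lower value belongs to the trifluoromethyl member.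

On paper, the fluoro member's reaction forwards and the trifluoromethyl member's backwards add up to an exchange, whose energy is the fluoro member's reaction energy less the trifluoromethyl member's.

From B3LYP/def2-SVP to B3LYP-D3(BJ)/def2-SVP, -0.9 kcal/mol is the shift of the trifluoromethyl member's reaction energy and -0.2 kcal/mol that of the fluoro member's: the difference goes from +6.1 kcal/mol to +6.8 kcal/mol, a change of 0.7 kcal/mol.

Within the class (132 counted pairs from 107 reactions), the median shift of a reaction energy is 1.1 kcal/mol in size, the median change of a difference 0.5 kcal/mol; eight in ten differences change by 0.9 kcal/mol or less; a lower member is named at B3LYP/def2-SVP in 94 pairs; at B3LYP-D3(BJ)/def2-SVP that member stays lower in 90, gives way in none, and the call is too close in 4; this pair was itself counted.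

Given a further pair from this class, no correction is applied: the difference at B3LYP/def2-SVP is taken over at B3LYP-D3(BJ)/def2-SVP, and eight times out of ten that misses by 0.9 kcal/mol or less; in 90 of the 94 ranked pairs the lower member stays the same; the 0.5 kcal/mol of a difference compares with 1.1 kcal/mol for a reaction energy on its own: at least double; the counts compare one setting with the other and give no verdict on either level.

This pair's own difference changes by 0.7 kcal/mol between the two settings, within the rule's 0.9 kcal/mol; at B3LYP/def2-SVP as at B3LYP-D3(BJ)/def2-SVP, the lower reaction energy belongs to the trifluoromethyl member.

How often such an estimate holds was counted on some computed cases of the class; for further cases it may hold less often.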